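`FC(F)[C:4](=[CH2:6])[N-:7][N+:3]#[C:1]c1ccccc1>>FC(F)[C:4]1=[N:7][N:3]=[C:1](c2ccccc2)[CH2:6]1`

`c1ccc([C:1]#[N+:3][N-:7][C:4](C2OCCO2)=[CH2:6])cc1>>c1ccc([C:1]2=[N:3][N:7]=[C:4](C3OCCO3)[CH2:6]2)cc1`

One class holds both reactions shown: taken from left to right as drawn, either one is a 1,5-electrocyclisation of an N-vinyl nitrile imine.

The single change between the two structures is the group on C4: difluoromethyl in the difluoromethyl member, 1,3-dioxolan-2-yl in the 1,3-dioxolan-2-yl member. The left-hand side of each reaction is one open-chain molecule. In it a phenyl group stands on C1, C1 is triple-bonded to N3, N3 carries a formal positive charge and is bonded to N7, N7 carries a formal negative charge and is bonded to C4, and C4 is double-bonded to the terminal methylene carbon C6. The right-hand side of each reaction is one uncharged molecule with a five-membered ring of three carbon atoms and two nitrogen atoms. That ring runs C1, N3, N7, C4, C6 and back to C1. In both reactions the new bond is C1-C6, which closes the ring and has no counterpart on the left-hand side. No bond is lost. C4-C6 drops to a single bond, N7-C4 rises to a double bond, and C1-N3, drawn triple on the left-hand side, is drawn double on the right-hand side. The formal charges on N3 and N7 are gone. The changed group stands directly on C4 on both sides: on the left-hand side on the chain carbon double-bonded to C6, on the right-hand side on a ring atom. C4 is itself an atom whose bonds change; it is bonded to C6, one end of the new bond C1-C6, and the group stands on neither C1 nor C6.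

Only the kind of energy changes; level and medium stay B3LYP-D3(BJ)/def2-SVP and the gas phase; one definition serves both members: right-hand side less left-hand side, taken between the reactant and the product, each at its lowest located minimum; the structures of reactants and products were optimised once, at B3LYP-D3(BJ)/def2-SVP, and their harmonic frequencies come from that level too; two reaction energies within 1.0 kcal/mol of each other are too close to call; otherwise the more negative one is named as the lower; in the free energies the temperature is 298.15 K and each molecule is an ideal gas at 1 atm. In electronic energy, -38.7 kcal/mol is computed as the reaction energy of the difluoromethyl member, -37.5 kcal/mol as that of the 1,3-dioxolan-2-yl member; the two differ by 1.2 kcal/mol, with the difluoromethyl member the lower. In free energy the difluoromethyl member shows a reaction energy of -35.1 kcal/mol, the 1,3-dioxolan-2-yl member one of -34.6 kcal/mol, 0.5 kcal/mol from each other: no lower member is named. On paper, the 1,3-dioxolan-2-yl member's reaction forwards and the difluoromethyl member's backwards add up to an exchange, whose energy is the 1,3-dioxolan-2-yl member's reaction energy less the difluoromethyl member's. As the kind of energy changes, the difluoromethyl member's reaction energy shifts by +3.6 kcal/mol, the 1,3-dioxolan-2-yl member's by +2.9 kcal/mol; the difference was +1.2 kcal/mol and becomes +0.5 kcal/mol: a change of 0.7 kcal/mol. The count for this class covers 86 pairs built from 59 reactions: by size, reaction energies shift by 3.6 kcal/mol in the median and differences change by 0.3 kcal/mol; eight in ten differences change by no more than 0.7 kcal/mol; of 54 pairs with a lower member in electronic energy, that member is still the lower in free energy in 49, the other one in none, and the call is too close in 5; this pair is one of the pairs counted for the class. If a further pair from the class is to be judged, the difference in free energy can be put equal to the one in electronic energy, a rule that is off by 0.7 kcal/mol or less eight times out of ten; the ranking is kept in 49 of 54 ranked pairs; single reaction energies are shifted at least twice as much, 3.6 kcal/mol against 0.3 kcal/mol in the median; whether the harmonic treatment is right in itself, these counts do not say. This pair's own difference changes by 0.7 kcal/mol between the two settings, within the rule's 0.7 kcal/mol; the difluoromethyl member lies lower in electronic energy, while in free energy no lower member can be named.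

How often such an estimate holds was counted on some computed cases of the class; for further cases it may hold less often.

B3LYP-D3(BJ)/def2-SVP puts the electronic reaction energies too high: on the same geometries ωB97M-V/def2-TZVP gives -50.5 kcal/mol for the difluoromethyl member and -50.3 kcal/mol for the 1,3-dioxolan-2-yl member. By those values the two reaction energies are too close to rank.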